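Before trusting any barrier for this step, look at what is drawn. The reactant is `[H]/N=[CH:5]\[C@H:9](O)[C@@H:3](N)[OH:7]`. C9 is the central carbon: it bears a hydroxyl group and is bonded on one side to the imine carbon C5 and on the other to C3. C3 carries an amino group and the hydroxyl oxygen O7. C5 is doubly bonded to a nitrogen that holds one hydrogen.

The products are `N/[CH:3]=[CH:9]/O` and `[H]/N=[CH:5]\[OH:7]`. In the second of them O7 sits on C5, and C5 is no longer joined to C9. Reading the two sides against each other, C5-O7 forms, C9-C5 breaks and C3-O7 breaks, while C3-C9 rises to a double bond. The hydroxyl group moves as a whole from C3 to C5, and the chain is split into two molecules. At the saddle point the reacting atoms C3, C9, C5 and O7 form a ring of four atoms.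

What has to be settled before a number is quoted? The convention, and the origin of the structures. On the convention: what follows is electronic energy at B3LYP-D3(BJ)/def2-SVP in the gas phase wherever nothing else is named, with each barrier counted from the minimum at the reactant end of the path. The saddle point and the minima on both sides of it were optimised at B3LYP-D3(BJ)/def2-SVP; every other level named below is a single point on those structures.

How much of the quoted barrier belongs to the level chosen? What does the dispersion term alone do to it? What does each of the two other levels do?

The dispersion term comes first, with the rest of the level kept. Here, at B3LYP-D3(BJ)/def2-SVP, in electronic energy, the D3(BJ) dispersion term moves the barrier, counted from the minimum at the reactant end of the path, by 0.3 kcal/mol, which counts as about the same.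

Next comes the change to another level altogether. For this saddle point, going from B3LYP-D3(BJ)/def2-SVP to M06-2X/def2-TZVP//B3LYP-D3(BJ)/def2-SVP, in electronic energy in the gas phase, raises the barrier, counted from the minimum at the reactant end of the path, by 4.6 kcal/mol.

The remaining level is asked the same thing. The single points show that going from B3LYP-D3(BJ)/def2-SVP to ωB97M-V/def2-TZVP//B3LYP-D3(BJ)/def2-SVP, in electronic energy in the gas phase, raises the barrier, counted from the minimum at the reactant end of the path, by 2.7 kcal/mol.

With the shifts told, the barriers themselves can be set down in that order of levels. How high is the climb to the four-membered saddle point at each of them? As computed, keeping the structures of the saddle point and of the minima on both sides as B3LYP-D3(BJ)/def2-SVP gave them, the barrier in electronic energy above the minimum at the reactant end of the path in the gas phase is 57.4 kcal/mol at B3LYP-D3(BJ)/def2-SVP, 57.7 kcal/mol at B3LYP/def2-SVP, 62.0 kcal/mol at M06-2X/def2-TZVP and 60.0 kcal/mol at ωB97M-V/def2-TZVP.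

One question is left: where do the two fragments lie relative to the reactant? At the geometry's own level the step has a 2.2 kcal/mol reaction energy in electronic energy between the minima at the two ends of the path at B3LYP-D3(BJ)/def2-SVP in the gas phase. With the dispersion term left out, the single points yield a -0.8 kcal/mol reaction energy in electronic energy between the minima at the two ends of the path at B3LYP/def2-SVP//B3LYP-D3(BJ)/def2-SVP in the gas phase. The third level in the order has a 6.5 kcal/mol reaction energy in electronic energy between the minima at the two ends of the path at M06-2X/def2-TZVP//B3LYP-D3(BJ)/def2-SVP in the gas phase. The fourth level assigns the step a 6.6 kcal/mol reaction energy in electronic energy between the minima at the two ends of the path at ωB97M-V/def2-TZVP//B3LYP-D3(BJ)/def2-SVP in the gas phase.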